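On seeing the two structures, the forecaster thought of a cycloaddition in which a three-atom unit of one molecule closes a ring onto the triple bond of the other. As drawn, partner A is `[CH2:7]=[N+:9]([O-:3])CC(=O)OC`, which bears O3, C7 and N9, and partner B is `[CH:5]#[C:2]C(F)(F)F`, which bears C2 and C5. In the product `COC(=O)C[N:9]1[CH2:7][CH:5]=[C:2](C(F)(F)F)[O:3]1` the atoms O3, N9, C7, C5 and C2 make up a five-membered ring. C7-C5 forms and O3-C2 forms, and the trifluoromethyl group stays on C2.

The forecaster reasoned that C7 bears only hydrogens and should therefore be an open end of its molecule, and mistook it for the nucleophilic end, which in a nitrone such as this is the oxygen, O3. It reasoned that the trifluoromethyl group would polarise the triple bond and that C5 would then be the better acceptor end. The forecaster concluded that the attack of C7 on C5 should be the more advanced event at the saddle point. The bond from O3 to C2 was expected to be the longer of the two, since the carbon next to the trifluoromethyl group was thought to resist early bonding.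

For the barrier the forecaster weighed several influences. It reasoned that the trifluoromethyl group should accelerate the addition compared with a plain alkyne. It thought that alkynes would be somewhat less reactive than alkenes in additions of this kind, and that bringing two molecules together should add an entropic cost to the free energy. The ester group was thought to be remote and expected to matter little. For the position of the saddle point the forecaster argued that both new bonds would still be stretched, that the two molecules would be only slightly deformed, and that the reaction should be clearly exergonic.

The geometry comes first in the calculation, and the path runs in one stage. At the saddle point the reacting atoms form a ring of five atoms, and the vibration that carries the system across it has a single imaginary frequency of 378i cm-1. The optimised structure has C7-C5 measuring 2.24 Å at the transition state. For this carbon-carbon contact, the forecast of 2.15 Å for C7-C5 was 0.09 Å too short, which counts as a hit. The other new contact is O3-C2 measuring 2.13 Å. The forecast of 2.45 Å for O3-C2 was 0.32 Å too long. In the motion itself, of the stretching of the two forming bonds in the imaginary mode, C7-C5 makes up 69%.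

The next question is how far the bonding has come, and here charges are IAO charges and bond orders are Wiberg bond orders in the IAO basis, at B3LYP-D3(BJ)/def2-SVP. By that count the bond order of C7-C5 at the transition state, 0.32, and that of O3-C2, 0.28, are about the same. Along the way to the product, C7-C5 has covered 30% of the way to its product bond order at the transition state and O3-C2 has covered 25% of the way to its product bond order. The bonds inside the two molecules are C7-N9 with a bond order of 1.42, N9-O3 with a bond order of 1.25 and C5-C2 with a bond order of 2.52. As a measure of the evenness of all these changes the calculation yields a synchronicity of 0.91 at the transition state. Charge moves between the molecules as well: partner A has given up 0.10 e of charge at the transition state. Regarding the place of the saddle point on the path, the blind forecast that the transition state would be early holds: the saddle point is early.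

The energies remain. For them, the level is ωB97M-V/def2-TZVP//B3LYP-D3(BJ)/def2-SVP in the gas phase and the energies are given in free energy (harmonic, 1 M), unless something else is named; a barrier is counted from the separated molecules. The ring closure ends with a -42.3 kcal/mol reaction energy in free energy (harmonic, 1 M) between the separate, relaxed molecules of the two sides at ωB97M-V/def2-TZVP//B3LYP-D3(BJ)/def2-SVP in the gas phase. Split into its parts, the 11.2 kcal/mol of electronic energy to distort partner A, the 9.1 kcal/mol of electronic energy to distort partner B and the electronic interaction energy of -19.1 kcal/mol between them add up to the barrier of 1.2 kcal/mol in electronic energy above the separated molecules at B3LYP-D3(BJ)/def2-SVP in the gas phase. The climb to the saddle point comes out as an 18.6 kcal/mol barrier in free energy (harmonic, 1 M) above the separated molecules at ωB97M-V/def2-TZVP//B3LYP-D3(BJ)/def2-SVP in the gas phase. On this height, the blind forecast of 23.0 kcal/mol for the barrier in free energy (harmonic, 1 M) above the separated molecules at ωB97M-V/def2-TZVP//B3LYP-D3(BJ)/def2-SVP in the gas phase was 4.4 kcal/mol too high.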